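Begin with the ring of six atoms in which the bonds change at the saddle point, and take it from the reaction as drawn: `COC(=O)[CH2:5][CH2:7][O:6][CH:4]=[O:3]>>COC(=O)[CH:5]=[CH2:7].[O:6]=[CH:4][OH:3]`. Which six atoms are they? Walk round with me: H5, C5, C7, O6, C4, O3, and from O3 back to H5. At this saddle point, the calculation describes the carbonyl group of the methyl ester as s-cis to the forming C5-C7 double bond.

Now look at the left side on its own. You have a chain of two carbons, C5 and C7. C5 carries the methyl ester group, and H5 is one of its two hydrogens. C7 is bonded to O6, O6 is bonded to C4, and C4 carries one hydrogen and the doubly bonded O3. You are looking at two ester groups on one chain: the methyl ester on C5 and the formate on C7.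

What has to happen to reach the right side? Go through the atoms one at a time. Where does H5 end up? On O3: the H5-O3 bond forms and the H5-C5 bond breaks. What becomes of O6? It parts from C7: the C7-O6 bond breaks, and O6-C4 rises to a double bond. That leaves C4-O3, which drops to a single bond, and C5-C7, which rises to a double bond. Count them: one bond forms, two break and three change their order, and that is every edge of the ring at the saddle point.

Notice the swap at C4: O3 starts as the doubly bonded oxygen and ends as the hydroxyl oxygen, while O6 starts as the link to the chain and ends as the doubly bonded oxygen. Two molecules come away. One is `[CH2:7]=[CH:5]C(=O)OC`, with the methyl ester group on C5 and a methylene end at C7. The other is `[O:6]=[CH:4][OH:3]`, with the former H5 on O3. The methyl ester group lies outside the ring of the saddle point, and none of its bonds changes.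

How high is the barrier to all of this? Energies are electronic, at B3LYP-D3(BJ)/def2-SVP; the barrier is counted from the minimum at the reactant end of the path; each number in a solvent rests on single points at the gas-phase geometries and is set against the gas phase; 0.5 kcal/mol or less counts as about the same. The calculation gives this step a barrier of 41.5 kcal/mol in the gas phase. Acetonitrile raises the barrier by 0.5 kcal/mol in the conductor-like model and raises it by 0.9 kcal/mol in SMD: the first counts as about the same as in the gas phase. Toluene raises the barrier by 0.3 kcal/mol in the conductor-like model and raises it by 0.6 kcal/mol in SMD: the first counts as about the same as in the gas phase. In the conductor-like model the barrier comes out about the same in acetonitrile and in toluene: 0.2 kcal/mol apart. By charge is meant the IAO charge. The named atoms are H5, C5, C7, O6, C4 and O3 as drawn, and at them H5-O3 forms, H5-C5 and C7-O6 break, C5-C7 and O6-C4 rise to double bonds and C4-O3 drops to a single bond. The named atoms bear 0.30 e more charge, whatever its sign, at the transition state than at the reactant end of the path. Of every 100 steps computed alike whose named atoms bear over 0.10 e more charge, signs aside, at the transition state, acetonitrile in the conductor-like model lowers the barrier in 64, leaves it about the same in 21 and raises it in 15: this step is one of the 21 with about the same barrier; in SMD acetonitrile raises this step's barrier.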